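The drawn reaction places a methyl group and a benzoyl group on the two adjacent nitrogen atoms of one molecule, and a fluoromethyl group on one carbon of the triple bond of the other: `C[N+:4](=[CH2:3])[N-:7]C(=O)c1ccccc1.FC[C:8]#[CH:5]>>C[N:4]1[CH2:3][CH:5]=[C:8](CF)[N:7]1C(=O)c1ccccc1`. The step drawn here, read from left to right, is a 1,3-dipolar cycloaddition of an azomethine imine to an alkyne.

In `[CH2:3]=[N+:4](C)[N-:7]C(=O)c1ccccc1` the reacting unit is the three-atom chain C3, N4 and N7. C3 is a methylene end with two hydrogens, double-bonded to N4. N4 carries the formal positive charge and the methyl group, and it is singly bonded to N7. N7 carries the formal negative charge and the benzoyl group, whose carbonyl carbon is attached directly to it and bears a phenyl ring. In `[CH:5]#[C:8]CF` the alkyne is terminal: C5 bears one hydrogen, and C8 bears the fluoromethyl group.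

The labels pair the ends of the chain with the alkyne carbons: the methylene end C3 meets the hydrogen-bearing C5, and the benzoyl-bearing N7 meets the substituted C8. C3-C5 forms, and N7-C8 forms. C3-N4 drops to a single bond, and the triple bond C5-C8 drops to a double bond.

New in `C[N:4]1[CH2:3][CH:5]=[C:8](CF)[N:7]1C(=O)c1ccccc1` is a five-membered ring that holds both nitrogens and carries no formal charges. C3 is now a ring methylene, and the new ring double bond joins C5, with its hydrogen, to C8, with the fluoromethyl group.

One level throughout, B3LYP-D3(BJ)/def2-SVP, gas phase, geometries and harmonic frequencies included; in this class two molecules meet at the saddle point; each barrier is taken from the separated molecules. Zero-point energy is what a molecule's vibrations keep at absolute zero; a barrier takes in its change from starting point to saddle point. This step has an electronic barrier of 5.6 kcal/mol; with zero-point energy it stands at 6.4 kcal/mol: a correction of +0.8 kcal/mol. Four in five corrections among 392 counted steps of this class fall between +0.7 kcal/mol and +1.4 kcal/mol; the median is +1.0 kcal/mol; the step told here lies inside that range. Add 1.0 kcal/mol to a further step's electronic barrier to estimate its barrier with zero-point energy; of the class's counted steps at least four in five lay within the margin, 0.4 kcal/mol. Here: 5.6 kcal/mol plus 1.0 kcal/mol makes 6.6 kcal/mol, against 6.4 kcal/mol computed: 0.2 kcal/mol apart, inside the margin.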